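`CC(C)[C:6]1=[CH:5][CH2:8][C:3](=O)[O:9][C@H:4]1C>>CC(C)/[C:6]([CH:5]=[CH2:8])=[CH:4]\C.O=[C:3]=[O:9]`

`C[C@H:4]1[O:9][C:3](=O)[CH2:8][CH:5]=[C:6]1c1ccoc1>>C/[CH:4]=[C:6](\c1ccoc1)[CH:5]=[CH2:8].O=[C:3]=[O:9]`

One class holds both reactions shown: taken from left to right as drawn, either one is a retro-hetero-Diels-Alder loss of carbon dioxide from a 3,6-dihydro-2-pyranone to a diene.

The isopropyl member and the 3-furyl member both start from the same ring skeleton: six atoms, running C3, O9, C4, C6, C5, C8 and back to C3, with a double bond at C5-C6, a carbonyl oxygen on C3 and a methyl group on C4. That cyclic ester is all there is on the left-hand side of each reaction. The right-hand side of each holds two molecules: an open-chain diene and carbon dioxide. Two bonds are gone on the right: C8-C3 and C4-O9. No bond appears between atoms that were unconnected on the left. C5-C6 drops to a single bond. C8-C5 rises to a double bond. C6-C4 rises to a double bond. O9-C3 rises to a double bond, and C3 with its two oxygens is the carbon dioxide. The diene chain runs C8, C5, C6, C4.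

The one group changed is the group on C6: isopropyl in the isopropyl member, 3-furyl in the 3-furyl member. On the left it stands on a ring carbon of the double bond, directly next to C4, the atom that loses O9. On the right it stands on the inner diene carbon, between C5 and C4.

Which member has the lower, that is the more negative, reaction energy is said only for differences above 1.0 kcal/mol; the four numbers rest on the structures optimised in the gas phase; only the medium changes; the reaction energies stay electronic and at B3LYP-D3(BJ)/def2-SVP; right-hand side less left-hand side, taken between the separate, relaxed molecules of the two sides: that is either member's reaction energy.

The isopropyl member's reaction energy in the gas phase amounts to 7.3 kcal/mol, the 3-furyl member's to 6.0 kcal/mol; the difference comes to 1.3 kcal/mol, and the lower value belongs to the 3-furyl member.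

In a conductor-like polarizable continuum model of acetonitrile the isopropyl member shows a reaction energy of 11.0 kcal/mol, the 3-furyl member one of 10.2 kcal/mol; neither is named as the lower, since 0.8 kcal/mol is too close to call.

Subtracting the isopropyl member's reaction energy from the 3-furyl member's gives the energy of a formal exchange: the 3-furyl member's reaction forwards, the isopropyl member's backwards.

From the gas phase to the conductor-like model of acetonitrile, +3.7 kcal/mol is the shift of the isopropyl member's reaction energy and +4.2 kcal/mol that of the 3-furyl member's; the difference between the two changes by 0.5 kcal/mol, from -1.3 kcal/mol to -0.8 kcal/mol.

In this class, where 300 pairs of 247 reactions are counted, one reaction energy shifts by 3.2 kcal/mol and a pair's difference by 0.5 kcal/mol (median sizes); in eight pairs out of ten the difference changes by 1.0 kcal/mol at most; for the 215 pairs that can be ranked in the gas phase, the ranking in the conductor-like model of acetonitrile is the same in 198, reversed in 1 and too close to call in 16; this pair is part of that count.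

If a further pair from the class is to be judged, take the difference as it stands in the gas phase and use that value in the conductor-like model of acetonitrile: eight pairs out of ten stay within 1.0 kcal/mol; in 198 of the 215 ranked pairs the lower member stays the same; single reaction energies are shifted at least twice as much, 3.2 kcal/mol against 0.5 kcal/mol in the median; the accuracy of the continuum model is not what these counts test.

This pair's own difference changes by 0.5 kcal/mol between the two settings, within the rule's 1.0 kcal/mol; in the gas phase the lower reaction energy belongs to the 3-furyl member; in the conductor-like model of acetonitrile the call is too close.

How often such an estimate holds was counted on some computed cases of the class; for further cases it may hold less often.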